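The bonds we have to make in `FC(F)(F)[C:7]#[N+:1][O-:9].FC(F)[C:8](C(F)(F)F)=[O:4]>>FC(F)[C@@:8]1(C(F)(F)F)[O:9][N:1]=[C:7](C(F)(F)F)[O:4]1` are C7-O4 and O9-C8. O4-C8 drops to a single bond, and C7-N1, triple as drawn in `[O-:9][N+:1]#[C:7]C(F)(F)F`, stands double in the product. Let us trace the new ring on the board: C8, O9, N1, C7 and O4 make five atoms.

Now the one change. The carbonyl compound in that drawing, `[O:4]=[C:8](C(F)F)C(F)(F)F`, carries a difluoromethyl group on C8; in the second reaction, `CC[C:8](=[O:4])C(F)(F)F` carries an ethyl group on the same atom. The trifluoromethyl group on C8 and the other molecule stay as they are. The varied group sits directly on a reacting atom: C8 is one end of the new bond O9-C8. The other new bond, C7-O4, ends on O4, the atom next to C8. What does this change do to the barrier? What happens at O9-C8, and what at C7-O4? Where does each step end?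

Here the level is ωB97M-V/def2-TZVP//B3LYP-D3(BJ)/def2-SVP in the gas phase, energies are told in electronic energy and a barrier is measured from the separated molecules, save where something else is named. In the calculation, going from the difluoromethyl member to the ethyl member raises the barrier in electronic energy above the separated molecules at ωB97M-V/def2-TZVP//B3LYP-D3(BJ)/def2-SVP in the gas phase by 3.8 kcal/mol, from 8.4 kcal/mol to 12.2 kcal/mol.

Now we put the two saddle points side by side. Bond orders are Wiberg bond orders in the IAO basis and charges are IAO charges, at B3LYP-D3(BJ)/def2-SVP. We begin at C8, the atom that carries the change: how long is O9-C8? In the optimised structures, O9-C8 at the transition state of the difluoromethyl member, 2.11 Å, is shorter than that bond at the transition state of the ethyl member, 2.17 Å. Then we move across the forming ring to C7-O4 and to the atoms of the other molecule. The two members are about the same in the C7-O4 distance, the charge on C7 and the charge on O9, all at the transition state.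

Within each member, we set the two new bonds against each other. C7-O4 at the transition state of the difluoromethyl member, 1.97 Å, is shorter than O9-C8, 2.11 Å, and C7-O4 at the transition state of the ethyl member, 1.94 Å, is shorter than O9-C8, 2.17 Å. How far along is each bond in the ethyl member? C7-O4 and O9-C8 are about equally far along at the transition state of the ethyl member. As for the place of the saddle point on the path, the transition state is early in both members.

What charge sits on the two carbonyl atoms? The charge on C8 at the transition state of the difluoromethyl member, 0.26 e, is more negative than that at the transition state of the ethyl member, 0.31 e. On O4 the calculation has -0.37 e on O4 at the transition state of the difluoromethyl member and -0.39 e on O4 at the transition state of the ethyl member.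

For the product side, the calculation finds that the reaction energy in electronic energy between the separate, relaxed molecules of the two sides at ωB97M-V/def2-TZVP//B3LYP-D3(BJ)/def2-SVP in the gas phase for the ethyl member, -44.5 kcal/mol, is higher than that for the difluoromethyl member, -46.5 kcal/mol.

The calculation also holds a second pair of barriers: the barrier in electronic energy above the separated molecules at B3LYP-D3(BJ)/def2-SVP in the gas phase for the ethyl member, 9.6 kcal/mol, is higher than that for the difluoromethyl member, 6.6 kcal/mol.

And the barrier and the O9-C8 distance at the transition state?

In this pair the lower barrier in electronic energy above the separated molecules at ωB97M-V/def2-TZVP//B3LYP-D3(BJ)/def2-SVP in the gas phase goes with the shorter O9-C8 distance at the transition state.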